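Exam question: for `C1CC12[CH:7]=[CH:1][CH:6]=[CH:4]2.c1ccc([CH:9]=[S:8])cc1>>c1ccc([C@@H:9]2[C@H:7]3C4(CC4)[C@H:4]([CH:6]=[CH:1]3)[S:8]2)cc1`, which bonds have to be made and broken between the labelled atoms, and what stands on each side of the step?

As drawn, from left to right, this step is a hetero-Diels-Alder reaction of a diene with a thiocarbonyl compound.

Answer: two bonds have to be made, C7-C9 and C4-S8. No pair of bonded atoms comes fully apart as drawn: C7-C1, C6-C4 and C9-S8 each drop to a single bond, and C1-C6 rises to a double bond.

On the left stands the diene `[CH:1]1=[CH:7]C2([CH:4]=[CH:6]1)CC2`, a five-membered carbon ring with double bonds C7-C1 and C6-C4. Its diene ends are C7 and C4, and both are attached to a spiro carbon that also belongs to a cyclopropane ring. Beside it stands the thiocarbonyl compound `[S:8]=[CH:9]c1ccccc1`, thiobenzaldehyde, with a carbon-sulfur double bond between C9 and S8 and a phenyl group on C9.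

On the right stands one molecule, the bicycle `[CH:6]1=[CH:1][C@H:7]2[C@@H:9](c3ccccc3)[S:8][C@@H:4]1C21CC1`. Its new ring of six atoms runs through C7, C1, C6, C4, S8 and C9, and the spiro carbon spans that ring as a one-atom bridge between C7 and C4. S8 is now a thioether sulfur, bonded to C9 and C4. C9, C7 and C4 are stereocentres in the product as drawn, each with a defined configuration.

Throughout this class two molecules become one; the level is B3LYP-D3(BJ)/def2-SVP in the gas phase, for geometries and harmonic frequencies too; a reaction energy here is the product side's energy less the reactant side's, taken between the separate, relaxed molecules of the two sides. A correction of +3.2 kcal/mol leads from this step's reaction energy of -22.1 kcal/mol in electronic energy to -18.9 kcal/mol with zero-point energy. Joining two molecules into one turns part of their free motion into vibrations; each vibration holds zero-point energy even at absolute zero, and the product side carries more of that energy: the surplus is the correction. Class aside, over 30,156 computed steps in which two molecules become one, none larger than 28 non-hydrogen atoms, the correction has a median of +4.5 kcal/mol, and four in five lie between +3.4 kcal/mol and +5.6 kcal/mol; so the rule by the count of molecules reads, for a step of no known class: its electronic reaction energy plus 4.5 kcal/mol, with 1.1 kcal/mol as the margin. That margin comes from the classes counted, most of them cycloadditions, and holds less often outside them. +3.9 kcal/mol is the median correction of 160 counted steps of this one class; four in five of them lie from +3.1 kcal/mol to +4.7 kcal/mol; this step lies inside that range. For a further step of the class: add 3.9 kcal/mol to its electronic reaction energy to obtain the one with zero-point energy; margin 0.8 kcal/mol, and at least four in five of the counted corrections lie that near the median; both margins are on the correction between the two kinds of energy, neither on the level's own error. The rule by the count of molecules, worked on this step, gives -17.6 kcal/mol where the calculation has -18.9 kcal/mol: 1.3 kcal/mol apart, outside that rule's margin of 1.1 kcal/mol. By the class's median, -22.1 kcal/mol plus 3.9 kcal/mol, the estimate for this step is -18.2 kcal/mol: a gap of 0.7 kcal/mol to the computed -18.9 kcal/mol, inside the class's margin of 0.8 kcal/mol; the nearer estimate is the class's.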